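`CC(C)OC(=O)[CH:1]=[CH2:4].C[C:2](=[O:5])[O:3][OH:8]`

C4-O8, C1-O8 and H8-O5 have to be made, and O8-H8 and O8-O3 have to be broken, in the reaction `CC(C)OC(=O)[CH:1]=[CH2:4].C[C:2](=[O:5])[O:3][OH:8]>>CC(C)OC(=O)[C@@H:1]1[CH2:4][O:8]1.C[C:2]([OH:5])=[O:3]`. That makes three bonds to form and two to break, all in the same step.

Where do the named atoms sit in the two partners? In `[CH2:4]=[CH:1]C(=O)OC(C)C`, the isopropyl ester of acrylic acid, C1 is the alkene carbon that carries the ester group and C4 is the methylene end of the double bond. In `C[C:2](=[O:5])[O:3][OH:8]`, peracetic acid, C2 carries a methyl group and the carbonyl oxygen O5. C2 is also bonded to O3, O3 to O8, and O8 to H8.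

What becomes of O8? It parts from O3 and from H8, and it ends up bonded to both C1 and C4. The alkene carbons stay joined to each other by a single bond.

What does the new ring look like? The product `CC(C)OC(=O)[C@@H]1CO1` has a three-membered ring of two carbons and one oxygen, and the ester group stays on that ring.

Where does H8 go? It passes from O8 to O5, within the same partner. The two oxygens on C2 then trade roles: O5 was the carbonyl oxygen and is now the hydroxyl oxygen, while O3 was a peroxide oxygen and is now the carbonyl oxygen of `CC(=O)O`.

What shape does the saddle point of this step have? In the optimised structure, the ester carbonyl group is s-cis to the reacting C4-C1 double bond.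

How high is the barrier of this step?

No structure was relaxed in a solvent: each number there rests on single points at the gas-phase geometries and is set against the gas phase; energies are electronic, at B3LYP-D3(BJ)/def2-SVP, the barrier counted from the complex of the two partners; 0.5 kcal/mol or less counts as about the same.

The calculation gives a barrier of 24.0 kcal/mol in the gas phase for this step.

Acetonitrile lowers the barrier by 2.0 kcal/mol in the conductor-like model and lowers it by 1.9 kcal/mol in SMD.

Toluene lowers the barrier by 1.1 kcal/mol in the conductor-like model and lowers it by 1.4 kcal/mol in SMD.

Of the two solvents in the conductor-like model, acetonitrile gives the lower barrier, by 0.9 kcal/mol.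

The charges are IAO charges.

The named atoms are C1 and C4 of the alkene, C2 with its oxygens O3 and O5, the peroxide oxygen O8 and its hydrogen H8; at them C4-O8, C1-O8 and H8-O5 form, O8-H8 and O8-O3 break, C4-C1 drops to a single bond, C2-O5 drops to a single bond and O3-C2 rises to a double bond.

The named atoms bear about as much charge, whatever its sign, at the transition state as at the reactant end of the path.

In every 100 steps computed alike whose named atoms bear about as much charge, signs aside, at the transition state, acetonitrile in the conductor-like model lowers the barrier in 54, raises it in 13 and leaves it about the same in 33: this step belongs to the 54 with the lower barrier; in SMD acetonitrile lowers this step's barrier.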